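Two bonds have to be made in `CC[CH:2]=[N+:3]=[N-:5].c1coc([C:4]#[CH:9])c1>>CC[C@@H:2]1[N:3]=[N:5][CH:9]=[C:4]1c1ccco1`: C2-C4 and N5-C9. Nothing is broken outright. The C2-N3 bond drops to a single bond, and the triple bond C4-C9 ends up as a ring double bond. Looking at the two partners, the diazo carbon C2 carries the ethyl group and one hydrogen, and N5 is the end nitrogen. On the alkyne, C4 carries the furan ring and C9 carries the hydrogen. Joining these ends gives a five-membered ring made of C2, N3, N5, C9 and C4. The step drawn here, read from left to right, is a 1,3-dipolar cycloaddition of a diazo compound to an alkyne.

The saddle point and the minima on both sides were optimised at B3LYP-D3(BJ)/def2-SVP. At the saddle point the reacting atoms form a ring of five atoms. Every other level here is a single point on those geometries. As a synthetic chemist, I want to ask two plain things of a computed barrier. How far does the number differ from level to level? And what does each level make of the whole step?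

What follows is electronic energy at B3LYP-D3(BJ)/def2-SVP in the gas phase, with each barrier counted from the separated molecules, wherever nothing else is named. Start with the level that keeps the method of the geometry and changes the basis set: set against B3LYP-D3(BJ)/def2-SVP, B3LYP-D3(BJ)/def2-TZVP//B3LYP-D3(BJ)/def2-SVP raises the barrier, counted from the separated molecules, by 2.8 kcal/mol; both barriers are in electronic energy in the gas phase. Next comes a level with another functional on that same basis set: set against B3LYP-D3(BJ)/def2-SVP, PBE0-D3(BJ)/def2-TZVP//B3LYP-D3(BJ)/def2-SVP raises the barrier, counted from the separated molecules, by 1.6 kcal/mol; both barriers are in electronic energy in the gas phase. The remaining level differs in both functional and basis set: set against B3LYP-D3(BJ)/def2-SVP, M06-2X/6-311+G(d,p)//B3LYP-D3(BJ)/def2-SVP raises the barrier, counted from the separated molecules, by 2.8 kcal/mol; both barriers are in electronic energy in the gas phase.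

Now the barriers themselves, in the same order. The starting figure is a barrier that comes to 8.1 kcal/mol above the separated molecules, in electronic energy at B3LYP-D3(BJ)/def2-SVP in the gas phase. Next stands a barrier that comes to 10.9 kcal/mol above the separated molecules, in electronic energy at B3LYP-D3(BJ)/def2-TZVP//B3LYP-D3(BJ)/def2-SVP in the gas phase. The third figure is a barrier that comes to 9.7 kcal/mol above the separated molecules, in electronic energy at PBE0-D3(BJ)/def2-TZVP//B3LYP-D3(BJ)/def2-SVP in the gas phase. The fourth is a barrier that comes to 10.9 kcal/mol above the separated molecules, in electronic energy at M06-2X/6-311+G(d,p)//B3LYP-D3(BJ)/def2-SVP in the gas phase.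

What about the step from end to end, with the ring closed? The calculation starts with a reaction energy of -60.5 kcal/mol between the separate, relaxed molecules of the two sides, in electronic energy at B3LYP-D3(BJ)/def2-SVP in the gas phase. The second entry is a reaction energy of -54.8 kcal/mol between the separate, relaxed molecules of the two sides, in electronic energy at B3LYP-D3(BJ)/def2-TZVP//B3LYP-D3(BJ)/def2-SVP in the gas phase. The third entry is a reaction energy of -65.0 kcal/mol between the separate, relaxed molecules of the two sides, in electronic energy at PBE0-D3(BJ)/def2-TZVP//B3LYP-D3(BJ)/def2-SVP in the gas phase. The fourth entry is a reaction energy of -60.1 kcal/mol between the separate, relaxed molecules of the two sides, in electronic energy at M06-2X/6-311+G(d,p)//B3LYP-D3(BJ)/def2-SVP in the gas phase.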